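`CC(C)Cc1cc[c:3]([N:5]=[N+:7]=[N-:6])[n:1]c1`

Student: How far along its path does the saddle point of this step lie, and where does that stand among the steps of its class?

Tutor: Start with the bonds to be made and broken, N1-N6, C3-N5 and N7-N6, on the reaction as drawn: `CC(C)Cc1cc[c:3]([N:5]=[N+:7]=[N-:6])[n:1]c1>>CC(C)Cc1cc[c:3]2[n:5][n:7][n:6][n:1]2c1`.

As drawn, from left to right, this step is an azide-tetrazole ring closure.

Now take the two molecules one at a time. The reactant, `CC(C)Cc1cc[c:3]([N:5]=[N+:7]=[N-:6])[n:1]c1`, is a pyridine ring with an azide chain on the ring carbon C3, right beside the ring nitrogen N1. The chain runs from C3 through N5 and N7 to N6. N5 is the nitrogen bonded to C3, N7 is the middle nitrogen with a formal positive charge, and N6 is the end nitrogen with a formal negative charge. N1 bears no substituent: its neighbours in the ring are C3 and a ring carbon that carries hydrogen. The next ring carbon along from there bears the isobutyl group, which stands opposite C3 across the ring. The two remaining ring carbons, which lie between C3 and that position, each carry hydrogen.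

The product is `CC(C)Cc1cc[c:3]2[n:5][n:7][n:6][n:1]2c1`. It holds the same atoms and shows no formal charges. As drawn, it has a five-membered ring fused to a six-membered ring, and the two rings share one edge. C3 and N1 are the atoms of that edge, and the new ring runs C3, N5, N7, N6, N1.

Here is the change, then, one bond at a time. N1-N6 forms, and that new bond closes the ring. It is the one bond made in this step. No bond breaks outright: each atom keeps the neighbours it had, and N1 and N6 each gain the other as a new neighbour. The two remaining bonds change in their computed bond orders: the order of C3-N5 goes up and the order of N7-N6 goes down. The isobutyl group and the ring hydrogens stay in place as drawn.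

A bond's progress is the share made of its change in Wiberg bond order from end to end of the path; the energies, electronic, in the gas phase, at B3LYP-D3(BJ)/def2-SVP, count from the minimum at the reactant end of the path. The step has a barrier of 20.5 kcal/mol and a reaction energy of +1.0 kcal/mol. At the saddle point N1-N6 measures 1.98 Å (bond order 0.45). The forming bond has come 37% of its way at the saddle point; the 382 steps of its class computed alike show a median of 36%, eight of ten between 23% and 39%: this step lies inside that span. Halved at the median of their reaction energies, +0.9 kcal/mol, these steps show a median of 25% at the saddle points of the half with the lower reaction energies and of 38% in the other half: in this class the bonds have come less far at the saddle points of the steps with the lower reaction energies; this step is of the half with the higher reaction energies. Three classes, computed alike and ordered by their median reaction energies, each with that median and, behind it, the median of how far the bonds have come at its saddle points: 165 steps of the kind a Curtius rearrangement: -47.7 kcal/mol, 35%; 174 steps of the kind a 6 pi electrocyclic ring closure: -22.7 kcal/mol, 40%; this step's own class, 382 steps: +0.9 kcal/mol, 36%. With the geometries unchanged, a better level, ωB97M-V/def2-TZVP, gives this step a reaction energy of -4.8 kcal/mol. In electronic energy the step is therefore downhill, not uphill. At ωB97M-V/def2-TZVP the median reaction energy for this step's class would be about -5 kcal/mol in place of +0.9 kcal/mol, so over half of the steps counted for it are downhill, not uphill. At ωB97M-V/def2-TZVP the median reaction energy for the Curtius rearrangement would be about -56 kcal/mol in place of -47.7 kcal/mol.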